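`[CH2:1]=[N+:2]=[N-:6].Brc1ccc(C[C:5]#[CH:9])cc1`

The ring of atoms in which the bonds change has five members, C1, N2, N6, C9 and C5, and two molecules contribute to it in the reaction `[CH2:1]=[N+:2]=[N-:6].Brc1ccc(C[C:5]#[CH:9])cc1>>Brc1ccc(C[C:5]2=[CH:9][N:6]=[N:2][CH2:1]2)cc1`. One partner is diazomethane, a chain of three heavy atoms: the methylene carbon C1, the central nitrogen N2 with its formal positive charge, and the terminal nitrogen N6 with its formal negative charge. The other partner is a terminal alkyne. Its triple bond joins C9, which bears a hydrogen, to C5, which bears a methylene group; that methylene links the alkyne to a benzene ring carrying a bromine atom in the para position. Two bonds form between the partners: C1-C5 joins the carbon end of the diazo unit to the substituted alkyne carbon, and N6-C9 joins the terminal nitrogen to the alkyne carbon that bears the hydrogen. C1-N2 drops to a single bond, and C5-C9, a triple bond in the alkyne, is a double bond in the product. The new ring carries no formal charges, and C1 is its one saturated carbon.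

We have computed 44 reactions of this reaction's class ourselves and counted them into a card (a summary in numbers, counted over reactions of one class); as drawn, each of them is a 1,3-dipolar cycloaddition of a diazo compound to an alkyne; these reactions all pair a diazo compound with a terminal alkyne; the card takes, of each reaction, the path that bonds the substituted carbon of the alkyne to the carbon end of the dipole. Energies are electronic energies at ωB97M-V/def2-TZVP//B3LYP-D3(BJ)/def2-SVP in the gas phase; a barrier counts from the separated molecules. The card's barriers: median 15.3 kcal/mol; eight in ten from 12.3 kcal/mol to 18.8 kcal/mol. On its own members, one left out at a time, the card's estimate errs by 2.6 kcal/mol on the mean and stays within two kcal/mol for 55% of them. This reaction's own estimate, made without it, is 15.0 kcal/mol. The barrier that the calculation finds for this reaction is 16.6 kcal/mol. Of the card's barriers eight in ten fill a range, and this one lies inside it. Estimate and calculation lie 1.6 kcal/mol apart, the estimate too low; on the mean the card errs by 2.6 kcal/mol, so this miss is the smaller. At the saddle point, the card has C1-C5 between 2.24 Å and 2.34 Å in eight of ten reactions and estimates 2.27 Å; calculated: 2.24 Å; the card has N6-C9 between 2.12 Å and 2.33 Å in eight of ten reactions and estimates 2.30 Å; calculated: 2.33 Å.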